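`C[C:2](=O)[C:8]1(C2CCCC2)[CH:6]=[CH:3][CH:7]=[CH:1]1>>C[C:2](=O)[C@@H:6]1[C:8](C2CCCC2)=[CH:1][CH:7]=[CH:3]1`

`COC(=O)C[C:8]1([C:2](C)=O)[CH:6]=[CH:3][CH:7]=[CH:1]1>>COC(=O)C[C:8]1=[CH:1][CH:7]=[CH:3][C@@H:6]1[C:2](C)=O`

One class holds both reactions shown: taken from left to right as drawn, either one is a [1,5]-sigmatropic shift of an acyl group around a cyclopentadiene ring.

The cyclopentyl member and the (methoxycarbonyl)methyl member have in common a five-membered carbon ring and an acetyl group. On the left-hand side of each reaction, the one saturated ring carbon is C8, which bears the acetyl group through its carbonyl carbon C2, and the ring double bonds are C6-C3 and C7-C1. The right-hand side is an isomer of the left-hand side, and its saturated ring carbon is C6, which bears the acetyl group. In both members the C2-C6 bond forms and the C2-C8 bond breaks. C8-C1 rises to a double bond, and so does C3-C7. C6-C3 drops to a single bond, and so does C7-C1. The one group that is changed is the substituent on C8: a cyclopentyl ring in the cyclopentyl member, and a methylene carbon carrying a methyl ester in the (methoxycarbonyl)methyl member. On the left-hand side this group sits on C8, an atom that loses its bond to C2. On the right-hand side it sits on C8 again, an atom of the new C8-C1 double bond, next to C6.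

Neither the level nor the medium changes: each number is a reaction energy at B3LYP-D3(BJ)/def2-SVP in the gas phase; neither kind of energy has structures of its own: structures and harmonic frequencies are those of B3LYP-D3(BJ)/def2-SVP; for both members the reaction energy is taken between the reactant and the product, each at its lowest located minimum, right-hand side less left-hand side; reaction energies are ranked with their signs, the more negative being the lower, and not ranked at 1.0 kcal/mol or less apart; in the zero-point-corrected energy each molecule's electronic energy is raised by the zero-point energy of its harmonic vibrations.

In electronic energy, -2.8 kcal/mol is computed as the reaction energy of the cyclopentyl member, -1.3 kcal/mol as that of the (methoxycarbonyl)methyl member; the cyclopentyl member's reaction energy is the lower of the two, by 1.5 kcal/mol.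

In the zero-point-corrected energy the reaction energy of the cyclopentyl member is -2.9 kcal/mol and that of the (methoxycarbonyl)methyl member -1.4 kcal/mol; the cyclopentyl member's reaction energy is the lower of the two, by 1.5 kcal/mol.

The (methoxycarbonyl)methyl member's reaction energy less the cyclopentyl member's equals the energy of an exchange on paper, in which the (methoxycarbonyl)methyl member's reaction runs forwards and the cyclopentyl member's backwards.

The cyclopentyl member's reaction energy shifts by -0.1 kcal/mol between electronic energy and the zero-point-corrected energy; the (methoxycarbonyl)methyl member's shifts by -0.1 kcal/mol; the difference is +1.5 kcal/mol both times: unchanged to the tenth.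

Within the class (126 counted pairs from 121 reactions), by size, reaction energies shift by 0.2 kcal/mol in the median and differences change by 0.1 kcal/mol; eight in ten differences change by no more than 0.2 kcal/mol; a lower member is named in electronic energy in 60 pairs; in the zero-point-corrected energy that member stays lower in 56, gives way in none, and the call is too close in 4; this pair was itself counted.

In the case of one more pair from this class, estimate the difference in the zero-point-corrected energy by the one in electronic energy; eight times out of ten the two lie within 0.2 kcal/mol; the lower member stays the lower in 56 of 60 pairs that can be ranked; single reaction energies are shifted at least twice as much, 0.2 kcal/mol against 0.1 kcal/mol in the median; agreement between the two settings is counted; the accuracy of the harmonic treatment is a separate matter.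

In this pair the difference is the same to the tenth at both settings, within the rule's 0.2 kcal/mol; the cyclopentyl member stays the lower member, in electronic energy and in the zero-point-corrected energy.

How often such an estimate holds was counted on some computed cases of the class; for further cases it may hold less often.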